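I start with the drawing: `O=C(c1ccc([C:8]#[N+:4][S-:3])cc1)C(F)(F)F.Br[C:2]#[CH:1]>>O=C(c1ccc(-[c:8]2[n:4][s:3][c:2](Br)[cH:1]2)cc1)C(F)(F)F`. C8 ends a triple bond to N4. N4 carries the formal positive charge, and S3, bonded to N4, carries the formal negative charge. C8 also bears a benzene ring, and the opposite position of that ring bears a ketone with a trifluoromethyl group. In the other molecule, a triple bond joins C1 and C2. C1 bears hydrogen and C2 bears bromine. Two bonds must form: C8-C1 and S3-C2. So C8, N4, S3, C2 and C1 close a ring of five atoms in the product, with bromine on the carbon next to sulfur.

As drawn, from left to right, this step is a 1,3-dipolar cycloaddition of a nitrile sulfide to an alkyne.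

The saddle point and the minima on both sides were optimised at B3LYP-D3(BJ)/def2-SVP. Every other level is a single point on those geometries. I have two questions. What does each other level do to the barrier? How high is the barrier at each level? What follows is electronic energy at B3LYP-D3(BJ)/def2-SVP in the gas phase wherever nothing else is named, with each barrier counted from the separated molecules.

I begin with a change of basis set alone. Set against B3LYP-D3(BJ)/def2-SVP, B3LYP-D3(BJ)/6-31G(d)//B3LYP-D3(BJ)/def2-SVP moves the barrier, counted from the separated molecules, by 0.2 kcal/mol, which counts as about the same, both in electronic energy in the gas phase. Now I change the functional and hold the basis set. Set against B3LYP-D3(BJ)/def2-SVP, PBE0-D3(BJ)/def2-SVP//B3LYP-D3(BJ)/def2-SVP moves the barrier, counted from the separated molecules, by 0.2 kcal/mol, which counts as about the same, both in electronic energy in the gas phase. I keep that functional and change the basis set. Set against B3LYP-D3(BJ)/def2-SVP, PBE0-D3(BJ)/def2-TZVP//B3LYP-D3(BJ)/def2-SVP raises the barrier, counted from the separated molecules, by 1.3 kcal/mol, both in electronic energy in the gas phase. Two levels remain, and each changes functional and basis set at once. Set against B3LYP-D3(BJ)/def2-SVP, M06-2X/6-31G(d)//B3LYP-D3(BJ)/def2-SVP raises the barrier, counted from the separated molecules, by 4.1 kcal/mol, both in electronic energy in the gas phase. Set against B3LYP-D3(BJ)/def2-SVP, ωB97X-D/def2-TZVP//B3LYP-D3(BJ)/def2-SVP raises the barrier, counted from the separated molecules, by 5.8 kcal/mol, both in electronic energy in the gas phase.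

Now the barriers themselves, starting from the level of the geometries. The step has a barrier in electronic energy above the separated molecules at B3LYP-D3(BJ)/def2-SVP in the gas phase that comes to 8.1 kcal/mol. Beside it I write a barrier in electronic energy above the separated molecules at B3LYP-D3(BJ)/6-31G(d)//B3LYP-D3(BJ)/def2-SVP in the gas phase that comes to 7.9 kcal/mol. The calculation then has a barrier in electronic energy above the separated molecules at PBE0-D3(BJ)/def2-SVP//B3LYP-D3(BJ)/def2-SVP in the gas phase that comes to 7.9 kcal/mol. Next comes a barrier in electronic energy above the separated molecules at PBE0-D3(BJ)/def2-TZVP//B3LYP-D3(BJ)/def2-SVP in the gas phase that comes to 9.4 kcal/mol. For the two remaining levels I note a barrier in electronic energy above the separated molecules at M06-2X/6-31G(d)//B3LYP-D3(BJ)/def2-SVP in the gas phase that comes to 12.2 kcal/mol. Beside that stands a barrier in electronic energy above the separated molecules at ωB97X-D/def2-TZVP//B3LYP-D3(BJ)/def2-SVP in the gas phase that comes to 13.9 kcal/mol.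

One question is left. What separates the product from the two starting molecules in energy? I take the levels in the same order. The step carries a -85.2 kcal/mol reaction energy in electronic energy between the separate, relaxed molecules of the two sides at B3LYP-D3(BJ)/def2-SVP in the gas phase. I set down a -86.9 kcal/mol reaction energy in electronic energy between the separate, relaxed molecules of the two sides at B3LYP-D3(BJ)/6-31G(d)//B3LYP-D3(BJ)/def2-SVP in the gas phase. Then I have a -95.2 kcal/mol reaction energy in electronic energy between the separate, relaxed molecules of the two sides at PBE0-D3(BJ)/def2-SVP//B3LYP-D3(BJ)/def2-SVP in the gas phase. Next comes a -95.1 kcal/mol reaction energy in electronic energy between the separate, relaxed molecules of the two sides at PBE0-D3(BJ)/def2-TZVP//B3LYP-D3(BJ)/def2-SVP in the gas phase. I note a -88.3 kcal/mol reaction energy in electronic energy between the separate, relaxed molecules of the two sides at M06-2X/6-31G(d)//B3LYP-D3(BJ)/def2-SVP in the gas phase. The list closes with a -89.9 kcal/mol reaction energy in electronic energy between the separate, relaxed molecules of the two sides at ωB97X-D/def2-TZVP//B3LYP-D3(BJ)/def2-SVP in the gas phase.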